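Which bonds change in the step `CC(C)C[C:2]#[C:5][CH2:8][O:9][S:1]C(C)C>>CC(C)C[C:2](=[C:5]=[CH2:8])[S@@:1](C(C)C)=[O:9]`, and what barrier does it have?

The C2-S1 bond has to form and the C8-O9 bond has to break. As drawn, from left to right, this step is a [2,3]-sigmatropic rearrangement of a propargylic sulfenate to an allenyl sulfoxide. The reactant is an open chain. An isobutyl group stands on C2, a triple bond joins C2 to C5, and C5 carries the methylene carbon C8. C8 bears two hydrogens and is joined through O9 to S1, and S1 also carries an isopropyl group. Along this chain C2 and S1 are four bonds apart. At the saddle point the reacting atoms C2, C5, C8, O9 and S1 form a ring of five atoms. In the product the triple bond C2-C5 has become a double bond, and C5-C8 rises to a double bond, which makes C8 a terminal methylene and places C5 between two double bonds. C2 now bears S1 beside the isobutyl group. O9-S1 rises to a double bond, and S1, a stereocentre as drawn, now bears O9, C2 and the isopropyl group.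

The geometries come from B3LYP-D3(BJ)/def2-SVP; the barriers, electronic energies in the gas phase, count from the reactant at its lowest located minimum. Between B3LYP-D3(BJ)/def2-SVP and B3LYP-D3(BJ)/def2-TZVP this step's barrier moves by -5.4 kcal/mol: from 23.4 kcal/mol to 18.0 kcal/mol. The moves of 138 steps computed alike in its class have the median -5.2 kcal/mol; between -6.1 kcal/mol and -4.3 kcal/mol fall eight of ten moves: this step lies inside that span. The class's median added to the barrier at B3LYP-D3(BJ)/def2-SVP estimates the barrier at B3LYP-D3(BJ)/def2-TZVP for a next step computed alike, 0.9 kcal/mol being the allowance: among the steps counted the allowance covered eight of ten or more. With no median added, this step's two barriers, 23.4 kcal/mol and 18.0 kcal/mol, are 5.4 kcal/mol apart; after the median is added the sum, 18.2 kcal/mol, stands 0.2 kcal/mol away, within the allowance. None of the 138 steps counted is this step.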